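Student: How high is the barrier when `N[C@H](C(=O)O)[C@@H](O)OO` splits into `N/C=C\O` and `O=C(O)OO`, and what does the transition state look like?

Tutor: Let me start with what a forecaster thought on seeing only the drawn structures, and then go through the calculation item by item. The forecaster pictured a group transfer through a ring of four atoms. It reasoned that the migrating carboxyl carbon would have to be partly bonded to its old and its new partner at once. The forecaster argued that such a small ring should give poor overlap for either partial bond, so the climb was expected to be costly. It thought that the amino group and the hydroxyl group would feed electron density into the developing double bond, and that this should take something off the cost. The forecaster judged that the carboxyl carbon would be a willing partner for a lone pair of the peroxide oxygen. It assumed that the bonds traded would be of roughly equal worth, so the energy balance was expected to be near neutral. The forecaster concluded that the transition state should be central, and it guessed the same stretched length for both partial bonds to the oxygen.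

Now read the structures yourself. In `N[C@H:1]([C:8](=O)O)[C@@H:2](O)[O:7]O` the carboxyl carbon C8 hangs on C1, and the hydroperoxy oxygen O7 hangs on the neighbouring C2. To reach the products, C8-O7 forms, C1-C8 breaks and C2-O7 breaks, while C2-C1 rises to a double bond. The reacting atoms C1, C8, O7 and C2 close a ring of four atoms at the transition state.

Take the geometry next. The new bond begins as a mere contact between a carbon and an oxygen, and the optimised saddle point has C8-O7 at 1.47 Å at the transition state; its final value is C8-O7 at 1.35 Å at the product end of the path. The blind forecast of 1.95 Å for C8-O7 at the transition state was 0.48 Å too long. The bond that holds the oxygen to the chain starts with C2-O7 at 1.43 Å at the reactant end of the path, and the saddle point shows C2-O7 at 2.34 Å at the transition state. For this second distance, the forecast of 1.95 Å for C2-O7 was 0.39 Å too short. The remaining bond of the ring goes from C1-C8 at 1.53 Å at the reactant end of the path to C1-C8 at 1.79 Å at the transition state.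

How far has each bond come? One convention is needed here: charges are IAO charges and bond orders are Wiberg bond orders in the IAO basis. By that count C8-O7 stands at 77% of its change in bond order at the transition state, and C2-O7 stands at 89% of its change in bond order. For the carbon-carbon bond, C1-C8 stands at 38% of its change in bond order. On average the three forming and breaking bonds stand at 68% of their change in bond order. That brings us to where the saddle point lies on the path: the blind forecast that the transition state would be central does not hold: the transition state is late.

Finally your question about the height. A word on conventions: unless something else is named, an energy here is an electronic energy at B3LYP-D3(BJ)/def2-SVP in the gas phase, and a barrier is counted from the minimum at the reactant end of the path. The two ends of the path differ by a reaction energy in electronic energy between the minima at the two ends of the path at B3LYP-D3(BJ)/def2-SVP in the gas phase that comes to 9.3 kcal/mol. At this level and between these minima, the reaction is more uphill than the near-neutral balance that the forecaster expected. The climb to the four-atom ring comes out in the calculation as a barrier of 48.1 kcal/mol in electronic energy above the minimum at the reactant end of the path at B3LYP-D3(BJ)/def2-SVP in the gas phase. The blind forecast of 48.0 kcal/mol for the barrier in electronic energy above the minimum at the reactant end of the path at B3LYP-D3(BJ)/def2-SVP in the gas phase was 0.1 kcal/mol too low, which counts as a hit.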